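What the forecaster could see: the structures, the bonds that change, the level, the medium and what was asked. What it could not see: any number from the calculation.

The step as drawn: `C[S:9]CCc1ccco1.FC(F)(F)[C:1](=[O:2])[O:5][OH:8]>>C[S@:9](CCc1ccco1)=[O:8].FC(F)(F)[C:1]([OH:2])=[O:5]`. As drawn, from left to right, this step is an oxidation of a sulfide or thiophene at sulfur by a peracid. The barrier is computed for the neutral sulfide and the neutral peracid in the gas phase, so it gives no rate, and this step alone does not show how a sulfide compares with its sulfoxide.

Sorting out the molecules: partner A is `C[S:9]CCc1ccco1`, which bears S9, and partner B is `[O:2]=[C:1]([O:5][OH:8])C(F)(F)F`, which bears C1, O2, H8, O5 and O8. In partner A, S9 bears a methyl group and a two-carbon chain. That chain ends on a furan ring. In partner B, C1 bears the trifluoromethyl group, is double-bonded to O2 and is single-bonded to O5. O5 is tied to O8, and O8 carries H8. Reading the drawing, S9-O8 forms and O8-O5 breaks. H8 leaves O8 and ends up on O2, so O8-H8 breaks and H8-O2 forms. Two bonds form and two break. On the carboxyl side, O5-C1 rises to a double bond and C1-O2 drops to a single bond.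

Now the reasoning from the structures alone. The forecaster reasoned that the lone pair on S9 would attack O8 along the axis of the peroxide bond. The forecaster judged that the trifluoromethyl group would make the departing carboxyl fragment an exceptionally good leaving group. It reasoned that a strongly activated oxidant would be meeting a good nucleophile. The forecaster assumed that the internal proton relay would keep charge from building up. The forecaster concluded that the climb from the separated molecules should be a gentle one. The transition state was expected to be early. The forecaster reasoned that H8 would move to O2 only once the O8-O5 bond had broken. At the saddle point, O8-H8 should be essentially intact and close to its equilibrium length. The H8-O2 distance should be that of a weak contact, with no covalent bond yet.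

Now the calculation. The setting, unless another is named: electronic energy, ωB97M-V/def2-TZVP//B3LYP-D3(BJ)/def2-SVP, the gas phase, with a barrier measured from the separated molecules.

For the climb to the saddle point, the calculation gives a barrier of 5.4 kcal/mol in electronic energy above the separated molecules at ωB97M-V/def2-TZVP//B3LYP-D3(BJ)/def2-SVP in the gas phase. The blind forecast of 9.0 kcal/mol for the barrier in electronic energy above the separated molecules at ωB97M-V/def2-TZVP//B3LYP-D3(BJ)/def2-SVP in the gas phase came out 3.6 kcal/mol too high. Across the whole step comes a reaction energy of -47.7 kcal/mol in electronic energy between the separate, relaxed molecules of the two sides at ωB97M-V/def2-TZVP//B3LYP-D3(BJ)/def2-SVP in the gas phase.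

On to the geometry. The optimised saddle point has an H8-O2 distance of 1.85 Å at the transition state. The forecast of 1.85 Å for H8-O2 came out exactly right, which counts as a hit. The bond that H8 has on O8 starts from an O8-H8 distance of 1.00 Å at the reactant end of the path and stands at an O8-H8 distance of 0.99 Å at the transition state. The forecast of 1.00 Å for O8-H8 came out 0.01 Å too long, which counts as a hit. The peroxide link starts from an O8-O5 distance of 1.42 Å at the reactant end of the path and stands at an O8-O5 distance of 1.72 Å at the transition state. The new sulfur-oxygen link has an S9-O8 distance of 2.29 Å, on its way to an S9-O8 distance of 1.53 Å at the product end of the path.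

What about the electrons? Charges are IAO charges and bond orders are Wiberg bond orders in the IAO basis, at B3LYP-D3(BJ)/def2-SVP. Between the frontier orbitals, the gap from the HOMO of partner B to the LUMO of partner A at B3LYP-D3(BJ)/def2-SVP, 9.0 eV, is larger than the gap from the HOMO of partner A to the LUMO of partner B at B3LYP-D3(BJ)/def2-SVP, 4.2 eV. Partner A has given up 0.35 e of charge at the transition state, and partner B has taken up 0.35 e of charge at the transition state.

Next, the energy spent on deforming each molecule. Here the electronic distortion energy of partner B at B3LYP-D3(BJ)/def2-SVP in the gas phase, 16.2 kcal/mol, is larger than that of partner A, 2.3 kcal/mol. Beside that stands an electronic interaction energy of -24.6 kcal/mol between the two distorted partners at the transition state at B3LYP-D3(BJ)/def2-SVP in the gas phase.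

Last question: how far along is the saddle point? In bond order, the bond order of O8-H8 at the transition state, 0.77, is larger than that of O8-O5, 0.60, and the bond order of H8-O2 at the transition state, 0.08, is smaller than that of S9-O8, 0.35. O8-O5 has made 38% of its change in bond order at the transition state, and S9-O8 has made 28% of its change in bond order. H8-O2 has made 10% of its change in bond order, and O8-H8 has made -5% of its change in bond order. On average the four forming and breaking bonds stand at 18% of their change in bond order. The blind forecast that the transition state would be early holds: the saddle point is early.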